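The bonds to make and break go by the atom labels of this drawing: `C[N:3]=[N+:4]=[N-:1].CC/[CH:2]=[CH:6]/C=O>>CC[C@@H:2]1[N:1]=[N:4][N:3](C)[C@H:6]1C=O`. One molecule is methyl azide, a chain of three nitrogens: N3 carries the methyl group, N4 in the middle carries a formal plus charge, and N1 at the end carries a formal minus charge. The other molecule is a five-carbon unsaturated aldehyde. Its double bond runs between C2 and C6. C6 carries the aldehyde group and one hydrogen, C2 carries an ethyl group and one hydrogen, and the two groups sit on opposite sides of the double bond as drawn. N3 bonds to C6 and N1 bonds to C2: N3-C6 and N1-C2 form in the same step. No bond breaks outright. The double bond C6-C2 drops to a single bond, and N3-N4 drops to a single bond. What is new in the product is a five-membered ring of three nitrogens and two carbons, with its one double bond between N4 and N1, and the formal charges are gone.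

This reaction's class has a card (a summary in numbers, counted over reactions of one class), which rests on 48 reactions of our own computing; each is, as drawn, a 1,3-dipolar cycloaddition of an azide to an alkene; they all pair an azide with an (E)-1,2-disubstituted alkene. A barrier counts from the separated molecules; all energies are electronic, at ωB97M-V/def2-TZVP//B3LYP-D3(BJ)/def2-SVP in the gas phase. Half of the card's barriers lie under 16.8 kcal/mol, half over it; the middle eight tenths reach from 12.6 kcal/mol to 20.8 kcal/mol. For a member left out, the estimate by the others' median lies 2.6 kcal/mol from its calculated barrier on the mean; it comes within two kcal/mol for 46% of the members. This reaction's own estimate, made without it, is 16.8 kcal/mol. The barrier that the calculation finds for this reaction is 19.3 kcal/mol. Held against the range that eight in ten of the card's barriers fill, this barrier lies inside it. At 2.5 kcal/mol too low, the estimate's miss is about as large as the card's mean error of 2.6 kcal/mol. At the saddle point, for N3-C6 the card's middle eight tenths run from 2.03 Å to 2.16 Å, the card's estimate is 2.08 Å, the calculated length 2.14 Å; for N1-C2 the card's middle eight tenths run from 2.05 Å to 2.26 Å, the card's estimate is 2.15 Å, the calculated length 2.05 Å. The estimate has the two forming bonds the wrong way round: it makes N1-C2 the longer, the calculation N3-C6.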